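Which bonds change in `[CH:7]#[CH:2].C1CC1O[BH:5]OC1CC1>>C1CC1O[B:5](OC1CC1)[CH:7]=[CH2:2]`, and what does the barrier of this step say for a further step of its class?

C7-B5 and C2-H5 have to be made, and B5-H5 has to be broken. The step drawn here, read from left to right, is a hydroboration of an alkyne by a free monomeric borane, boron and hydrogen adding to one side over four centres. The alkyne is ethyne, `[CH:7]#[CH:2]`: C7 and C2 are joined by a triple bond, and each of these two carbons bears one hydrogen. The borane is `[BH:5](OC1CC1)OC1CC1`. Its boron atom, B5, has three neighbours: the hydrogen H5 and two cyclopropyloxy groups. Each of these groups is attached to B5 through its oxygen, and that oxygen is bonded to one carbon of a three-membered ring. Neither molecule carries a formal charge. The two new bonds go to the two different carbons of the triple bond: boron to C7, hydrogen to C2. In the product, `[CH2:2]=[CH:7][B:5](OC1CC1)OC1CC1`, C7-C2 is a double bond; C7 bears B5 and one hydrogen, C2 bears the former H5 and the hydrogen it had in ethyne, and B5 bears C7 and the two oxygens.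

In this class two molecules meet at the saddle point; its barriers here are measured from the separated molecules, at B3LYP-D3(BJ)/def2-SVP, on that level's own geometries and harmonic frequencies, each gas ideal at 1 atm, 298.15 K. To the electronic barrier are added the changes in zero-point energy and thermal enthalpy and the entropy term, which is minus the temperature times the change in entropy. For this step the calculation gives 29.6 kcal/mol in electronic energy and 40.9 kcal/mol in free energy: its correction is +11.3 kcal/mol. The entropy term alone comes to +11.7 kcal/mol: at the saddle point two molecules move as one unit, and free motion has turned into vibration. Over 76 counted steps of the class: a median correction of +13.5 kcal/mol, +10.9 kcal/mol to +14.5 kcal/mol for four in five; this step's correction lies inside that range. An estimate for a further step of the class: its electronic barrier and 13.5 kcal/mol on top, give or take 2.6 kcal/mol; at least four counted steps in five bear that out. Applied here the rule yields 43.1 kcal/mol, the calculation 40.9 kcal/mol; that leaves 2.2 kcal/mol, which is inside the margin.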